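How far along its path does the saddle point lie when this open chain with a cyanophenyl group closes to a ring, and how does that stand among steps of its class?

Let us begin with the bonds, and the reaction as drawn holds them all: `N#Cc1cccc([C:6](/[CH:7]=[CH:2]\[CH:8]=[CH2:3])=[CH2:1])c1>>N#Cc1cccc([C:6]2=[CH:7][CH:2]=[CH:8][CH2:3][CH2:1]2)c1`

One new bond has to be made: C3-C1 forms, and it joins the two ends of the open chain. No bond has to break outright. The other five changes are changes of order along the chain. C6-C1 drops to a single bond, C3-C8 drops to a single bond, and C2-C7 drops to a single bond. C8-C2 rises to a double bond, and C7-C6 rises to a double bond.

As drawn, from left to right, this step is a 6 pi electrocyclic ring closure.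

Now let us walk along the reactant, atom by atom. Its chain runs C1, C6, C7, C2, C8, C3, six carbons in a row. Double bonds are drawn between C1 and C6, between C7 and C2, and between C8 and C3, and single bonds link C6 to C7 and C2 to C8. The double bond between C7 and C2 is drawn cis.

Next, look at what each reacting atom bears. C1 and C3 are the two atoms that meet. Each is a methylene end, with two hydrogens and no other group. C7, C2 and C8 each carry one hydrogen and no other group. C6 stands next to C1 and is the one branch point of the chain: it has no hydrogen and bears the benzene ring. That ring is bound to C6 through one of its carbons, and a cyano group sits meta to that bond.

Then read the product. The chain has become a ring of six carbons. C1 and C3 are now two neighbouring methylene carbons, with C1 bonded to C6 and C3 bonded to C8. The double bonds stand between C6 and C7 and between C2 and C8, and C2-C7 is the single link between them. Three double bonds in the chain have become two in the ring, and the new bond C3-C1 closes it. C6 still bears the benzene ring, now on a ring double bond. No bond of the benzene ring or of the cyano group is among those that change.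

How far a bond has come means the share that it has made of its change in Wiberg bond order between the path's two ends; energies are electronic, at B3LYP-D3(BJ)/def2-SVP, in the gas phase, counted from the minimum at the reactant end of the path. The barrier comes to 17.7 kcal/mol, the reaction energy to -27.8 kcal/mol. At the saddle point C3-C1 measures 2.27 Å (bond order 0.42). The forming bond has come 40% of its way at the saddle point; the 174 steps of its class computed alike show a median of 40%, eight of ten between 37% and 41%: this step lies at that median. Halved at the median of their reaction energies, -22.7 kcal/mol, these steps show a median of 41% at the saddle points of the more downhill half and of 39% in the other half: 2 points apart, the more downhill half the further along, but step by step the tie is weak (a correlation of -0.45 between reaction energy and progress; short of -0.50): in this class the two halves do not part clearly; this step is of the more downhill half. Beside two other classes computed alike, from the most downhill on, each with its median reaction energy and the median of how far the bonds have come at its saddle points: a Curtius rearrangement, 165 steps: -47.7 kcal/mol, 35%; this step's class, 174 steps: -22.7 kcal/mol, 40%; a cheletropic loss of sulfur dioxide from a 3-sulfolene to a diene, 408 steps: +1.1 kcal/mol, 54%. A next step of this step's class has 3 points to allow for around the class's median: eight of ten or more of its steps keep within that. At the more reliable ωB97M-V/def2-TZVP the median reaction energy for the Curtius rearrangement would be about -56 kcal/mol in place of -47.7 kcal/mol. At ωB97M-V/def2-TZVP the median reaction energy for the cheletropic loss of sulfur dioxide from a 3-sulfolene to a diene would be about +14 kcal/mol in place of +1.1 kcal/mol.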